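`C[C:5]1=[CH:1][CH:6]=[CH:2]C1.N#C[C:9]#[C:7]C#N`

Two bonds have to be made here: C5-C9 forms and C2-C7 forms. Nothing is broken outright. In the same step C5-C1 drops to a single bond, C6-C2 drops to a single bond, and C1-C6 rises to a double bond. C9-C7, drawn as a triple bond in the starting alkyne, drops to a double bond.

The diene is `C[C:5]1=[CH:1][CH:6]=[CH:2]C1`, a five-membered ring with a methyl group on C5, which is one end of the diene; the other end, C2, carries a hydrogen. The alkyne is `N#C[C:9]#[C:7]C#N`, with a cyano group on each of C9 and C7. The product `C[C@:5]12[CH:1]=[CH:6][C@H:2](C1)[C:7](C#N)=[C:9]2C#N` is bicyclic, and C5 has become a bridgehead that still holds its methyl group. At the saddle point the reacting atoms form a ring of six atoms.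

The saddle point and the minima on both sides were optimised at B3LYP-D3(BJ)/def2-SVP; every other level named below is a single point on those structures. As a bench chemist reading a barrier from a paper, I want to know two things. How high is the climb for this step? And how differently does the number read when the level is changed?

A word on bookkeeping: barriers are counted from the separated molecules; unless something else is named they are given in electronic energy, in the gas phase, at B3LYP-D3(BJ)/def2-SVP.

The shifts are told ahead of the barriers. Staying with the geometry's own level and asking what its dispersion correction contributes, at B3LYP-D3(BJ)/def2-SVP, in electronic energy, the D3(BJ) dispersion term lowers the barrier, counted from the separated molecules, by 9.8 kcal/mol. What does the change of basis set do? Here, set against B3LYP-D3(BJ)/def2-SVP, B3LYP-D3(BJ)/def2-TZVP//B3LYP-D3(BJ)/def2-SVP raises the barrier, counted from the separated molecules, by 1.9 kcal/mol, both in electronic energy in the gas phase. And with the remaining level, set against B3LYP-D3(BJ)/def2-SVP, M06-2X/6-31G(d)//B3LYP-D3(BJ)/def2-SVP raises the barrier, counted from the separated molecules, by 1.8 kcal/mol, both in electronic energy in the gas phase.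

Now the barriers themselves: with the saddle point and the minima on both sides kept as optimised at B3LYP-D3(BJ)/def2-SVP, the barrier in electronic energy above the separated molecules in the gas phase comes to 4.4 kcal/mol at B3LYP-D3(BJ)/def2-SVP, 14.2 kcal/mol at B3LYP/def2-SVP, 6.3 kcal/mol at B3LYP-D3(BJ)/def2-TZVP and 6.2 kcal/mol at M06-2X/6-31G(d).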